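Look at what is drawn before you think about energies. Here is the trimethylsiloxy member: `[N-:1]=[N+:9]=[O:2].C[Si](C)(C)O[CH:6]=[CH2:5]>>C[Si](C)(C)O[C@@H:6]1[N:1]=[N:9][O:2][CH2:5]1`. Here is the tert-butyl member: `[N-:1]=[N+:9]=[O:2].CC(C)(C)[CH:6]=[CH2:5]>>CC(C)(C)[C@H:6]1[N:1]=[N:9][O:2][CH2:5]1`. What do the two have in common? In each, the three-atom unit N1, N9 and O2 adds across a terminal alkene. O2-C5 forms at the unsubstituted end, N1-C6 forms at the carbon that bears the group, and a ring of five atoms closes. C5-C6 drops to a single bond, and O2-N9 drops to a single bond.

What differs? Only the group on C6. It sits directly on an atom that gains a new bond. In one member C6 carries the trimethylsiloxy group, attached through its oxygen. In the other it carries the tert-butyl group, attached through a carbon with three methyl groups.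

What might you foresee from these drawings alone? The forecaster reasoned that the barrier would hang mainly on how easily the alkene gives electron density to the dipole. It judged that the tert-butyl group would be a weak donor and would leave the alkene close to a plain monosubstituted one. The forecaster expected the lone pair of the trimethylsiloxy oxygen to lift the filled orbital of the alkene and narrow its gap to the empty orbital of the dipole. It thought that C5 meeting O2 would be the electronically less favoured pairing. It expected the trimethylsiloxy member to have the lower barrier all the same, and it expected that pairing to limit the margin.

Here the level is ωB97M-V/def2-TZVP//B3LYP-D3(BJ)/def2-SVP in the gas phase, energies are told in electronic energy and a barrier is measured from the separated molecules, save where something else is named. Take the ordering of the two members. The blind forecast that the trimethylsiloxy member would have the lower barrier does not hold: the barrier in electronic energy above the separated molecules at ωB97M-V/def2-TZVP//B3LYP-D3(BJ)/def2-SVP in the gas phase for the trimethylsiloxy member, 31.8 kcal/mol, is higher than that for the tert-butyl member, 29.1 kcal/mol. Now the margin. The blind forecast of 3.0 kcal/mol for the gap by which the trimethylsiloxy member would lie below the other, both barriers taken in electronic energy above the separated molecules at ωB97M-V/def2-TZVP//B3LYP-D3(BJ)/def2-SVP in the gas phase, came out 5.7 kcal/mol too large. Swap the tert-butyl group on C6 for the trimethylsiloxy group, and the barrier in electronic energy above the separated molecules at ωB97M-V/def2-TZVP//B3LYP-D3(BJ)/def2-SVP in the gas phase of the trimethylsiloxy member lies 2.7 kcal/mol above that of the tert-butyl member.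

Now open up each transition state and ask your questions one at a time. For that you need charges and bond orders, and the charges are IAO charges and the bond orders are of Wiberg's kind, in the IAO basis, at B3LYP-D3(BJ)/def2-SVP.

Start where the change was made. What charge do you find on the carbon that carries the group? The calculation finds that the charge on C6 at the transition state of the trimethylsiloxy member, 0.10 e, is more positive than that at the transition state of the tert-butyl member, -0.12 e. Now step across to the other alkene carbon, where O2-C5 forms. In the computed structures, the charge on C5 at the transition state of the trimethylsiloxy member, -0.25 e, is more negative than that at the transition state of the tert-butyl member, -0.22 e.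

What about the two forming bonds, N1-C6 and O2-C5, and the dipole's end atoms? Here the two members are about the same in the mean share of their change in bond order that the two forming bonds have made, the charge on O2, the charge on N1 and the synchronicity, all at the transition state. Where on the path does each transition state stand? For this pair, the transition state is central in both members.

Where does the step end? Compare the two products with their starting molecules: the reaction energy in electronic energy between the separate, relaxed molecules of the two sides at ωB97M-V/def2-TZVP//B3LYP-D3(BJ)/def2-SVP in the gas phase for the tert-butyl member, -13.3 kcal/mol, is lower than that for the trimethylsiloxy member, -11.7 kcal/mol.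

And what do the barriers look like at the level used for the geometries? There the barrier in electronic energy above the separated molecules at B3LYP-D3(BJ)/def2-SVP in the gas phase for the trimethylsiloxy member, 25.8 kcal/mol, is higher than that for the tert-butyl member, 23.6 kcal/mol.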